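Notes to self, one step to keep straight: `O=[S:9]1(=O)[CH2:6][CH:1]=[C:3](c2ncco2)[C@H:4]1c1ccccc1>>O=[S:9]=O.c1ccc(/[CH:4]=[C:3](\c2ncco2)[CH:1]=[CH2:6])cc1`.

C6-S9 and C4-S9 break. C6-C1 rises to a double bond, C3-C4 rises to a double bond, and C1-C3 drops to a single bond. That is the whole list: two bonds break, three others change order, and no new bond forms between atoms that were apart.

Start from the reactant, `O=[S:9]1(=O)[CH2:6][CH:1]=[C:3](c2ncco2)[C@H:4]1c1ccccc1`. Read the ring off the labels: S9, C6, C1, C3, C4, then back to S9, a five-membered ring. S9 carries two oxygens, each drawn with a double bond, and neither of those bonds is on the list. C6 is the methylene between S9 and C1. C1 bears one hydrogen and is doubly bonded to C3. C3 carries the oxazole ring, attached through the oxazole carbon flanked by nitrogen and oxygen. C4 bears the phenyl group and one hydrogen, and it is the one stereocentre as drawn.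

So the sulfur is bonded to both ends of a four-carbon chain. Cut both of its bonds to carbon and it leaves with its two oxygens as `O=S=O`. Nothing else leaves. What stays behind is the open chain C6, C1, C3, C4: the diene `[CH2:6]=[CH:1]/[C:3](=[CH:4]/c1ccccc1)c1ncco1`. It has a terminal methylene at C6, C1 with its hydrogen, C3 still carrying the oxazole ring, and C4 carrying the phenyl group. C4 is an alkene carbon now, and the C3-C4 double bond is drawn with a defined geometry. Both the oxazole and the phenyl rings stay intact, and none of their bonds is on the list.

How high is the saddle point between the ring and the two products?

No structure was relaxed in a solvent: each number there rests on single points at the gas-phase geometries and is set against the gas phase; energies are electronic, at B3LYP-D3(BJ)/def2-SVP, the barrier counted from the minimum at the reactant end of the path; 0.5 kcal/mol or less counts as about the same.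

The calculation finds a barrier of 17.9 kcal/mol in the gas phase for this step.

With the conductor-like model, acetonitrile raises the barrier by 1.4 kcal/mol; toluene raises it by 0.8 kcal/mol.

With SMD, acetonitrile raises the barrier by 1.2 kcal/mol; toluene raises it by 0.5 kcal/mol: the second counts as about the same as in the gas phase.

Which of the two continuum models is used, the conductor-like one or SMD, moves the barrier by no more than 0.5 kcal/mol for either solvent.

Charges are IAO charges.

The labelled atoms are, as drawn, S9 and the four carbons C6, C1, C3 and C4: C6-S9 and C4-S9 break at them, C6-C1 and C3-C4 rise to double bonds, and C1-C3 drops to a single bond.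

The labelled atoms bear 0.60 e less charge, whatever its sign, at the transition state than at the reactant end of the path.

In every 100 steps computed alike whose labelled atoms bear over 0.10 e less charge, signs aside, at the transition state, acetonitrile in the conductor-like model lowers the barrier in 31, raises it in 34 and leaves it about the same in 35: this step belongs to the 34 with the higher barrier; in SMD acetonitrile raises this step's barrier. With the geometries unchanged, a better level, ωB97M-V/def2-TZVP, gives this step a gas-phase barrier of 31.7 kcal/mol.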